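`CS(=O)(=O)[N:6]=[N+:7]=[N-:4].C[CH:2]=[CH2:3]`

Look at the azide: N6 carries the sulfonyl group with its methyl, N7 sits in the middle, and N4 is the bare end. On the alkene, C2 carries a methyl group and C3 is a plain methylene end. The step as drawn is `CS(=O)(=O)[N:6]=[N+:7]=[N-:4].C[CH:2]=[CH2:3]>>CS(=O)(=O)[N:6]1[N:7]=[N:4][CH2:3][C@@H:2]1C`.

The step drawn here, read from left to right, is a 1,3-dipolar cycloaddition of an azide to an alkene.

The bonds N6-C2 and N4-C3 form, which closes a ring of five atoms: N6, N7, N4, C3 and C2. C2-C3 drops to a single bond, and N6-N7 drops to a single bond. In the product the methyl-bearing C2 sits next to the sulfonylated N6.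

The forecaster reasoned that the two molecules would have to bend into a compact shape and that the azide would have to give up its linear form. It reasoned that the sulfonyl group would leave the azide short of electrons and that propene would give a reasonable orbital match. The forecaster expected this match to ease the climb. It reasoned that the two new sigma bonds would be much stronger than the two pi bonds given up, so the product should lie clearly downhill. It expected the new ring and the changed azide to take a little of that back.

The setting, unless another is named: electronic energy, ωB97M-V/def2-TZVP//B3LYP-D3(BJ)/def2-SVP, the gas phase, with a barrier measured from the separated molecules.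

The climb to the saddle point comes out as an 18.1 kcal/mol barrier in electronic energy above the separated molecules at ωB97M-V/def2-TZVP//B3LYP-D3(BJ)/def2-SVP in the gas phase. The blind forecast of 19.0 kcal/mol for the barrier in electronic energy above the separated molecules at ωB97M-V/def2-TZVP//B3LYP-D3(BJ)/def2-SVP in the gas phase turned out 0.9 kcal/mol too high, which counts as a hit.

A chemist heating a flask thinks in other kinds of energy, so take them in turn. With zero-point energy the calculation has a 19.5 kcal/mol barrier in electronic energy with zero-point energy above the separated molecules at ωB97M-V/def2-TZVP//B3LYP-D3(BJ)/def2-SVP in the gas phase. Enthalpy gives an 18.7 kcal/mol barrier in enthalpy above the separated molecules at ωB97M-V/def2-TZVP//B3LYP-D3(BJ)/def2-SVP in the gas phase. Free energy gives a 31.8 kcal/mol barrier in free energy (harmonic, 1 atm) above the separated molecules at ωB97M-V/def2-TZVP//B3LYP-D3(BJ)/def2-SVP in the gas phase.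

The treatment of low modes after Grimme places the entropy of each vibration between that of a harmonic oscillator and that of a free rotor, closer to the rotor the softer the vibration, and it leaves zero-point energy and enthalpy harmonic. With that treatment the saddle point stands at a 32.2 kcal/mol barrier in free energy (low modes after Grimme, 1 atm) above the separated molecules at ωB97M-V/def2-TZVP//B3LYP-D3(BJ)/def2-SVP in the gas phase.

Switching the standard state gives a 29.9 kcal/mol barrier in free energy (harmonic, 1 M) above the separated molecules at ωB97M-V/def2-TZVP//B3LYP-D3(BJ)/def2-SVP in the gas phase. The same switch under the Grimme treatment gives a 30.3 kcal/mol barrier in free energy (low modes after Grimme, 1 M) above the separated molecules at ωB97M-V/def2-TZVP//B3LYP-D3(BJ)/def2-SVP in the gas phase.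

Now keep the structures and swap the method: with the saddle point and the minima on both sides kept as optimised at B3LYP-D3(BJ)/def2-SVP, the barrier in electronic energy above the separated molecules in the gas phase comes to 11.0 kcal/mol at B3LYP-D3(BJ)/def2-SVP, 15.1 kcal/mol at B3LYP-D3(BJ)/def2-TZVP, 11.2 kcal/mol at PBE0-D3(BJ)/def2-SVP, 16.1 kcal/mol at ωB97X-D/6-311+G(d,p) and 18.1 kcal/mol at ωB97M-V/def2-TZVP. Taking the changes one at a time, set against B3LYP-D3(BJ)/def2-SVP, B3LYP-D3(BJ)/def2-TZVP//B3LYP-D3(BJ)/def2-SVP raises the barrier, counted from the separated molecules, by 4.1 kcal/mol; both barriers are in electronic energy in the gas phase. Next, set against B3LYP-D3(BJ)/def2-SVP, PBE0-D3(BJ)/def2-SVP//B3LYP-D3(BJ)/def2-SVP moves the barrier, counted from the separated molecules, by 0.2 kcal/mol: the two values count as about the same; both barriers are in electronic energy in the gas phase. And set against B3LYP-D3(BJ)/def2-SVP, ωB97X-D/6-311+G(d,p)//B3LYP-D3(BJ)/def2-SVP raises the barrier, counted from the separated molecules, by 5.1 kcal/mol; both barriers are in electronic energy in the gas phase.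

That leaves the far side of the path, where the ring is closed. The step has a reaction energy of -22.4 kcal/mol in electronic energy between the minima at the two ends of the path at B3LYP-D3(BJ)/def2-SVP in the gas phase. The calculation also has a reaction energy of -26.9 kcal/mol in electronic energy between the minima at the two ends of the path at ωB97M-V/def2-TZVP//B3LYP-D3(BJ)/def2-SVP in the gas phase. Counting from free molecules gives a reaction energy of -31.2 kcal/mol in electronic energy between the separate, relaxed molecules of the two sides at ωB97M-V/def2-TZVP//B3LYP-D3(BJ)/def2-SVP in the gas phase. The blind forecast of -28.0 kcal/mol for the reaction energy in electronic energy between the separate, relaxed molecules of the two sides at ωB97M-V/def2-TZVP//B3LYP-D3(BJ)/def2-SVP in the gas phase turned out 3.2 kcal/mol too high.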